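`C(c1nc(C(=O)N[CH2:2][C:7]2([OH:9])[CH2:5][CH2:6][N:4]([CH2:3][CH2:1]2)[CH2:8]C(C)(C)O)c2ccccn21)(C)C`

We begin with the rings: an imidazole and a pyridine fused along a shared bond, with a ring nitrogen at the fusion, and apart from them a saturated piperidine. An amide on the imidazole links this fused pair to the piperidine through the methylene C2, which is bonded to C7.

`C(c1nc(C(=O)N[CH2:2][C:7]2([OH:9])[CH2:5][CH2:6][N:4]([CH2:3][CH2:1]2)[CH2:8]C(C)(C)O)c2ccccn21)(C)C`

The imidazole also carries an isopropyl group, and we put the fused aromatic pair aside for now. Geometries and energies were obtained with OrbMol v2, which is a neural network potential. We turn our eyes to the saturated ring and trace it on the board. The motion is a piperidine ring moving out of its chair. The path around it runs C5-C6-N4-C3-C1-C7, and the bond C7-C5 completes the loop. N4 and C7 face each other across the ring, and both are substituted. C7 holds the hydroxyl O9 and the amide arm through C2, while N4 holds the methylene C8, which leads to a tertiary alcohol bearing a pair of methyl groups.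

How do these groups stand at the start? C8 on N4 is axial, C2 on C7 is equatorial and O9 on C7 is axial in the starting chair. The path starts from this chair, which need not be the lower one.

What shape does the ring reach, and what happens at N4 along the way? The two minima are a chair and a boat-like form. In the chair the angle sum at N4 is about 335°, at the transition state 339°, in the boat-like form about 340°.

How deep is the pucker at each point? The ring's puckering amplitude reads 0.54 Å in the transition structure, against 0.55 Å in the chair and 0.70 Å in the boat-like form. Now we ask where these numbers come from. The potential stands in for ωB97M-V/def2-TZVPD. We draw the energy axis beside the geometries. Gas-phase electronic energy is meant, counted from the first minimum. On that axis we mark a barrier of 6.6 kcal/mol. The barrier comes from a single initial conformer. We add the final point to the profile. The step ends 2.6 kcal/mol above its start. From that end we read a barrier of 4.0 kcal/mol for the way back. We stop the curve at the boat-like form. This is the first leg of a ring inversion; the way on to the other chair was not computed.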